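`C[N+:7]([B-:8](F)(F)[CH2:2][C:9](c1ccc(Cl)cc1)=[CH2:4])=[CH2:5]`

Ring to keep in view: six atoms, B8, C2, C9, C4, C5 and N7, closed through the B8-N7 bond of the reactant. The step as drawn: `C[N+:7]([B-:8](F)(F)[CH2:2][C:9](c1ccc(Cl)cc1)=[CH2:4])=[CH2:5]>>C[N:7]([B:8](F)F)[CH2:5][CH2:4][C:9](c1ccc(Cl)cc1)=[CH2:2]`. As drawn, from left to right, this step is a transfer of the allyl group from boron to the imine carbon within the adduct of an allylborane with an imine, over a ring of six, giving an aminoborane.

Left side first, a single molecule with a formal plus charge on N7 and a formal minus charge on B8. The allyl group is the three-carbon unit C2, C9, C4: C2 is the methylene bonded to boron, and C4 is a terminal methylene, drawn double to C9. C9 also bears an aryl ring, a phenyl with chlorine para to the point of attachment. B8 carries two fluorines, and N7 carries a methyl group. C5 is the imine carbon, a second terminal methylene, drawn double to N7.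

Right side, again a single molecule, this time with no formal charges anywhere. Boron has three bonds in this structure, and nitrogen is a neutral amine-type centre attached to it.

Now the bond changes, read off the labels. C4-C5 forms, joining the two methylene ends of the ring. C2-B8 breaks, and the allyl group is off boron. Inside the allyl unit the double bond changes place: C4-C9 drops to a single bond, and C9-C2 rises to a double bond, making C2 the terminal methylene of the product. N7-C5 drops to a single bond. In the product, C5 and C4 form a two-carbon link between N7 and C9.

Everything here is at B3LYP-D3(BJ)/def2-SVP in the gas phase, the geometries and harmonic frequencies too; in this class one molecule becomes another; for both reaction energies the reactant side's energy is taken off the product side's: a difference between the reactant and the product, each at its lowest located minimum. The electronic reaction energy of this step, -24.7 kcal/mol, becomes -22.8 kcal/mol with zero-point energy: the correction amounts to +1.9 kcal/mol. Every vibration keeps some energy even at absolute zero, its zero-point energy, and the correction is the change of that energy; no molecule is gained or lost here, so the correction reflects stiffer or softer vibrations, not more or fewer of them. Across all classes, over 17,607 computed steps in which one molecule becomes another (none larger than 26 non-hydrogen atoms), the median correction is 0.0 kcal/mol, four in five from -0.9 kcal/mol to +1.9 kcal/mol; so the rule by the count of molecules reads, for a step of no known class: its electronic reaction energy unchanged, with 1.9 kcal/mol as the margin. For the 192 steps counted in this class alone the correction has a median of +1.8 kcal/mol and spans +1.5 kcal/mol to +2.1 kcal/mol in four cases of five; this step lies inside that range. For a further step of the class: add 1.8 kcal/mol to its electronic reaction energy to obtain the one with zero-point energy; margin 0.3 kcal/mol, and at least four in five of the counted corrections lie that near the median; both margins are on the correction between the two kinds of energy, neither on the level's own error. This step by the count of molecules: -24.7 kcal/mol unchanged, against -22.8 kcal/mol from the calculation, a gap of 1.9 kcal/mol, inside the count's margin of 1.9 kcal/mol. The class's rule on this step: -24.7 kcal/mol plus 1.8 kcal/mol gives -22.9 kcal/mol, which lies 0.1 kcal/mol from the computed -22.8 kcal/mol, inside the class's margin of 0.3 kcal/mol; the nearer estimate is the class's.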